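What sits on the reacting atoms? Start with `[CH:3]#[N+:8][CH2-:2]`. C3 carries one hydrogen and is joined to N8 by a triple bond, N8 bears the formal positive charge, and C2 is a methylene end with the formal negative charge. This small molecule carries no other group. Now take `C1C[CH:1]=[CH:6]O1`, a ring of five atoms with one oxygen in it. Its double bond runs between C1 and C6. C6 carries the ring oxygen directly, while C1 is attached to a ring methylene group. Each of these two carbons also bears one hydrogen.

What has to be settled is which end meets which. The two carbon ends C2 and C3 can reach the two carbons of the double bond in two ways, and the drawings allow both. Path 1 is drawn as `[CH:3]#[N+:8][CH2-:2].C1C[CH:1]=[CH:6]O1>>C1C[C@@H:1]2[CH:3]=[N:8][CH2:2][C@@H:6]2O1`. Here C3-C1 forms and C2-C6 forms. Path 2 is drawn as `[CH:3]#[N+:8][CH2-:2].C1C[CH:1]=[CH:6]O1>>C1C[C@@H:1]2[CH2:2][N:8]=[CH:3][C@@H:6]2O1`. Here C3-C6 forms and C2-C1 forms. On either path C1-C6 drops to a single bond and C3-N8 drops from a triple to a double bond. The products are `[CH:3]1=[N:8][CH2:2][C@@H:6]2OCC[C@H:1]12` and `[CH:3]1=[N:8][CH2:2][C@H:1]2CCO[C@@H:6]12`, each drawn as two fused rings of five atoms. On path 1 the oxygen-bearing C6 ends up bonded to the methylene carbon C2, and on path 2 it ends up bonded to C3, the carbon of the carbon-nitrogen double bond.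

What can be said from the drawings alone, with no energy known? The forecaster reasoned, probably mistakenly, that C2 would be the nucleophilic end of the small molecule and C3 the electrophilic end; in a simple nitrile ylide the nucleophilic end is usually the nitrile carbon, here C3. It reasoned that the ring oxygen would donate into the double bond and make C1 the electron-rich carbon and C6 the relatively positive one. The forecaster argued that polarity should then pair C2 with C6 and C3 with C1, the pairing of path 1. On the same premises, the forecaster thought that path 2 would pair like with like and would weaken the main orbital interaction. The forecaster expected that path 1 would have the lower barrier.

The level is ωB97M-V/def2-TZVP//B3LYP-D3(BJ)/def2-SVP in the gas phase, the energies are given in electronic energy and a barrier is counted from the separated molecules, unless something else is named. On the two barriers: the blind forecast that path 1 would have the lower barrier does not hold: the barrier in electronic energy above the separated molecules at ωB97M-V/def2-TZVP//B3LYP-D3(BJ)/def2-SVP in the gas phase on path 2, 9.8 kcal/mol, and that on path 1, 10.7 kcal/mol, are about the same.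

What has to be known next is how far the new bonds have come at each transition state. Bond orders are Wiberg bond orders in the IAO basis, at B3LYP-D3(BJ)/def2-SVP. C3-C1 stands at 25% of its change in bond order at the transition state of path 1, and C2-C6 stands at 26% of its change in bond order. Is one of this pair ahead of the other? C2-C6 and C3-C1 are about equally far along at the transition state of path 1. Does the other pairing look any different? C3-C6 stands at 24% of its change in bond order at the transition state of path 2, and C2-C1 stands at 27% of its change in bond order. The same question goes to this pair of bonds. C2-C1 and C3-C6 are about equally far along at the transition state of path 2. Where do these points stand on the way from the reactants to the products? The transition state is early in both paths. Set side by side, the two paths are about the same in the mean share of their change in bond order that the two forming bonds have made and the synchronicity, all at the transition state.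

How wide is the gap between the two barriers, then? The barrier in electronic energy above the separated molecules at ωB97M-V/def2-TZVP//B3LYP-D3(BJ)/def2-SVP in the gas phase of path 1 and that of path 2 lie 0.9 kcal/mol apart, which counts as about the same. Can either path be named on a gap of that size? Path 2 and path 1 lie too close to name a winner.

What about the far end of each path, where the two fused rings stand complete? Here the calculation compares the two products, the reaction energy in electronic energy between the separate, relaxed molecules of the two sides at ωB97M-V/def2-TZVP//B3LYP-D3(BJ)/def2-SVP in the gas phase on path 2, -75.6 kcal/mol, is higher than that on path 1, -76.8 kcal/mol.

One question remains for a sceptic: how high are the barriers at the level on which the structures were optimised? In the calculation, the barrier in electronic energy above the separated molecules at B3LYP-D3(BJ)/def2-SVP in the gas phase on path 2, 6.8 kcal/mol, and that on path 1, 7.5 kcal/mol, are about the same.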